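`CC[N+:4](=[CH2:6])[O-:9].CCC[C:1](C)=[CH2:3]`

What does exchanging the propyl group on C1 of the alkene for a 1,3-dioxolan-2-yl group do to the barrier and the transition state of its cycloaddition with a nitrone? The propyl member is drawn as `CC[N+:4](=[CH2:6])[O-:9].CCC[C:1](C)=[CH2:3]>>CCC[C@@:1]1(C)[O:9][N:4](CC)[CH2:6][CH2:3]1`. The nitrone has an ethyl group on N4, which is also bonded to the methylene end C6 and to O9. The alkene has a methylene end, C3, and a substituted end, C1, which carries a methyl group and the propyl group. Two bonds form, C6-C3 and O9-C1, and they close a ring of five atoms. The alkene of the other member is `[CH2:3]=[C:1](C)C1OCCO1`. The change sits directly on C1, an atom that gains a bond: the propyl group gives way to a 1,3-dioxolan-2-yl group, joined through a carbon that bears two oxygens. The nitrone and the methyl group stay as they are.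

The forecaster reasoned that the carbon bearing two oxygens would withdraw electron density by induction and lower the acceptor orbital of the alkene. It reasoned that overlap with the donor orbital of the nitrone would improve. The propyl group was thought to be a mild donor that would neither help nor hurt much. The forecaster expected a cost from the branching at the acetal carbon, but it judged the electronic benefit to outweigh that cost. The forecaster concluded that the 1,3-dioxolan-2-yl member would have the lower barrier, and it judged how wide the gap would be.

Unless something else is named, barriers are counted from the separated molecules and given in electronic energy, in the gas phase, at ωB97M-V/def2-TZVP//B3LYP-D3(BJ)/def2-SVP. On the direction, the blind forecast that the 1,3-dioxolan-2-yl member would have the lower barrier holds: the barrier in electronic energy above the separated molecules at ωB97M-V/def2-TZVP//B3LYP-D3(BJ)/def2-SVP in the gas phase for the propyl member, 13.4 kcal/mol, is higher than that for the 1,3-dioxolan-2-yl member, 10.6 kcal/mol. The blind forecast of 1.0 kcal/mol for the gap by which the 1,3-dioxolan-2-yl member would lie below the other, both barriers taken in electronic energy above the separated molecules at ωB97M-V/def2-TZVP//B3LYP-D3(BJ)/def2-SVP in the gas phase, came out 1.8 kcal/mol too small, which counts as a hit. As one difference between the members, the barrier in electronic energy above the separated molecules at ωB97M-V/def2-TZVP//B3LYP-D3(BJ)/def2-SVP in the gas phase of the propyl member lies 2.8 kcal/mol above that of the 1,3-dioxolan-2-yl member.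

Now the two transition states, bond by bond. By bond order is meant the Wiberg bond order in the IAO basis, by charge the IAO charge, at B3LYP-D3(BJ)/def2-SVP. The bond to ask about at the site of the change is O9-C1, and the other new bond is C6-C3. The propyl member has C6-C3 at 2.18 Å and O9-C1 at 2.19 Å at the transition state of the propyl member. The 1,3-dioxolan-2-yl member has C6-C3 at 2.14 Å and O9-C1 at 2.17 Å at the transition state of the 1,3-dioxolan-2-yl member. The two members are about the same in the O9-C1 distance, the charge on C6, the charge on O9 and the charge on C3, all at the transition state. The distance that differs is C6-C3: C6-C3 at the transition state of the propyl member, 2.18 Å, is longer than that bond at the transition state of the 1,3-dioxolan-2-yl member, 2.14 Å. C1 carries the group that was exchanged, and here the charge on C1 at the transition state of the propyl member, 0.09 e, is more positive than that at the transition state of the 1,3-dioxolan-2-yl member, 0.06 e. As to the position on the path, the transition state is early in both members. As for where the step ends, the reaction energy in electronic energy between the separate, relaxed molecules of the two sides at ωB97M-V/def2-TZVP//B3LYP-D3(BJ)/def2-SVP in the gas phase for the 1,3-dioxolan-2-yl member, -37.9 kcal/mol, is lower than that for the propyl member, -35.9 kcal/mol. Finally, the barrier in electronic energy above the separated molecules at B3LYP-D3(BJ)/def2-SVP in the gas phase for the propyl member, 8.2 kcal/mol, is higher than that for the 1,3-dioxolan-2-yl member, 4.4 kcal/mol.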